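`CC(=O)OC[c:9]1[n:4][n:2](C)[c:1](=O)[o:6]1`

C9-O6, N2-C1, C9-N4, C1-O6 and N4-N2 are the bonds at stake in `CC(=O)OC[c:9]1[n:4][n:2](C)[c:1](=O)[o:6]1>>CC(=O)OC[C:9]#[N+:4][N-:2]C.O=[C:1]=[O:6]`: which of them are broken, and which remain between the same two atoms?

The step drawn here, read from left to right, is a loss of carbon dioxide from a 1,3,4-oxadiazol-2(3H)-one to a nitrile imine.

What does the reactant hold at these atoms? `CC(=O)OC[c:9]1[n:4][n:2](C)[c:1](=O)[o:6]1` has a ring of five atoms, running C9, N4, N2, C1, O6 and back to C9. C9 is joined to N4 by a double bond as drawn and to O6 by a single bond. Outside the ring, C9 carries a methylene carbon, and that carbon bears the oxygen of an acetate ester. N2 carries a methyl group. C1 stands between N2 and O6 and carries a carbonyl oxygen outside the ring.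

Which bonds are broken? Two of them, C9-O6 and N2-C1, and both are ring bonds. Cutting them divides the five ring atoms into two chains: C1 with O6, and C9 with N4 and N2. No bond forms between atoms that were apart in the reactant.

What is new in the two products? C1-O6 rises to a double bond, and C1 now bears two double bonds to oxygen in `O=C=O`. C9-N4 rises to a triple bond in `C[N-:2][N+:4]#[C:9]COC(C)=O`, where N4 bears a formal positive charge and N2 bears a formal negative charge beside its methyl group. N4-N2 is drawn as a single bond on both sides of the arrow. Neither product holds a ring.

What becomes of the side chain? C9 bears its methylene carbon in the product, and the atoms of the acetate ester stand there as they stand in the reactant.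

B3LYP-D3(BJ)/def2-SVP for energies, geometries and harmonic frequencies alike, an ideal gas at 298.15 K and 1 atm; in this class one molecule passes through the saddle point, and barriers count from the reactant at its lowest located minimum.

The Gibbs free energy of activation is the electronic barrier plus the changes in zero-point energy and thermal enthalpy, plus the entropy term, which is minus the temperature times the change in entropy.

This reaction's barrier: 55.1 kcal/mol in electronic energy, 50.5 kcal/mol in free energy; the correction is -4.6 kcal/mol.

By itself the entropy term is -1.9 kcal/mol: on one molecule's way to the saddle point, translation and nearly all rotation stay as they were.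

83 reactions counted for the class: a median correction of -5.0 kcal/mol, four in five between -5.7 kcal/mol and -4.2 kcal/mol; here it lies inside that range.

For a further reaction of the class: its electronic barrier less 5.0 kcal/mol, margin 0.8 kcal/mol: enough in at least four of five counted reactions.

Here: 55.1 kcal/mol less 5.0 kcal/mol leaves 50.1 kcal/mol, against 50.5 kcal/mol computed: 0.4 kcal/mol apart, inside the margin.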